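`FC(F)(F)[C:4]#[N+:7][O-:9].FC(F)[C:6]1=[CH:8]CCCC1`

The ring in which the bonds change holds five atoms at the transition state, C4, N7, O9, C8 and C6, and all five can be found in the reaction as drawn: `FC(F)(F)[C:4]#[N+:7][O-:9].FC(F)[C:6]1=[CH:8]CCCC1>>FC(F)[C@:6]12CCCC[C@H:8]1[O:9][N:7]=[C:4]2C(F)(F)F`.

The step drawn here, read from left to right, is a 1,3-dipolar cycloaddition of a nitrile oxide to an alkene.

In the three-atom partner, C4 carries the trifluoromethyl group and is joined to N7, which bears a positive formal charge, while O9 bears a negative one. In the cyclic partner, C6 carries the difluoromethyl group and C8 carries a hydrogen. Two bonds form, C4-C6 and O9-C8. C6-C8 drops to a single bond, and C4-N7 is drawn triple on the left and double on the right.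

How high is the climb to this saddle point, and what becomes of that figure as one kind of energy replaces another? A discussion of this case has to state which quantity it means.

In what follows, the level is ωB97M-V/def2-TZVP//B3LYP-D3(BJ)/def2-SVP in the gas phase, the energies are given in electronic energy and a barrier is counted from the separated molecules, unless something else is named. For the bare electronic energy, the calculation gives a barrier of 14.5 kcal/mol in electronic energy above the separated molecules at ωB97M-V/def2-TZVP//B3LYP-D3(BJ)/def2-SVP in the gas phase.

The zero-point correction comes next, with a barrier of 15.3 kcal/mol in electronic energy with zero-point energy above the separated molecules at ωB97M-V/def2-TZVP//B3LYP-D3(BJ)/def2-SVP in the gas phase. At B3LYP-D3(BJ)/def2-SVP in the gas phase, electronic energy with zero-point energy in place of electronic energy moves the barrier, counted from the separated molecules, by 0.8 kcal/mol: the two values count as about the same.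

Enthalpy is the following kind, and here the step has a barrier of 14.9 kcal/mol in enthalpy above the separated molecules at ωB97M-V/def2-TZVP//B3LYP-D3(BJ)/def2-SVP in the gas phase. At B3LYP-D3(BJ)/def2-SVP in the gas phase, enthalpy in place of electronic energy moves the barrier, counted from the separated molecules, by 0.4 kcal/mol: the two values count as about the same.

The next quantity is the one that enters the rate constant of transition-state theory: the difference between the transition state and the reactants in the thermodynamic potential that governs equilibrium at a stated temperature and standard state.

In its harmonic form, the computed value is a barrier of 29.8 kcal/mol in free energy (harmonic, 1 atm) above the separated molecules at ωB97M-V/def2-TZVP//B3LYP-D3(BJ)/def2-SVP in the gas phase. At B3LYP-D3(BJ)/def2-SVP in the gas phase, free energy (harmonic, 1 atm) in place of electronic energy raises the barrier, counted from the separated molecules, by 15.3 kcal/mol.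

The treatment of the low modes is the next choice, and it gives a barrier of 29.8 kcal/mol in free energy (low modes after Grimme, 1 atm) above the separated molecules at ωB97M-V/def2-TZVP//B3LYP-D3(BJ)/def2-SVP in the gas phase.

The standard state is the last choice considered here. The harmonic treatment then gives a barrier of 27.9 kcal/mol in free energy (harmonic, 1 M) above the separated molecules at ωB97M-V/def2-TZVP//B3LYP-D3(BJ)/def2-SVP in the gas phase. With the low modes treated as before, the saddle point stands at a barrier of 27.9 kcal/mol in free energy (low modes after Grimme, 1 M) above the separated molecules at ωB97M-V/def2-TZVP//B3LYP-D3(BJ)/def2-SVP in the gas phase. At B3LYP-D3(BJ)/def2-SVP in the gas phase, free energy (low modes after Grimme, 1 M) in place of electronic energy raises the barrier, counted from the separated molecules, by 13.4 kcal/mol.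

The path ends at the product `FC(F)[C@:6]12CCCC[C@H:8]1[O:9][N:7]=[C:4]2C(F)(F)F`. Its new ring of five atoms shares C6 and C8 with the six-membered ring of carbon atoms.

The step has a reaction energy of -41.3 kcal/mol in electronic energy between the minima at the two ends of the path at B3LYP-D3(BJ)/def2-SVP in the gas phase.

It shows a reaction energy of -50.3 kcal/mol in electronic energy between the minima at the two ends of the path at ωB97M-V/def2-TZVP//B3LYP-D3(BJ)/def2-SVP in the gas phase.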